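Start with what is drawn, and trust nothing else yet: `[C@@H]1([CH:6]=[CH2:7])[C@@H]2CCOC(C2=CO[C@H]1O[C@@H]1O[C@H](COC(C)=O)[C@@H](OC(=O)C)[C@@H]([C@H]1O)OC(C)=O)=O.C1CC(CCC1)[C:4]#[N+:9][O-:3]>>[C:4]1(=[N:9][O:3][C@@H:6]([CH2:7]1)[C@@H]1[C@H]2C(C(OCC2)=O)=CO[C@H]1O[C@@H]1O[C@@H]([C@H]([C@H](OC(=O)C)[C@H]1O)OC(=O)C)COC(=O)C)C1CCCCC1`. What can be read off these structures without any calculation? In the substrate, the vinyl group stands on a ring carbon of a bicyclic unit that holds a lactone. C6 is the inner vinyl carbon and C7 the terminal one. That unit also carries, through an oxygen, a sugar ring with three acetate groups and one hydroxyl group. In the partner, a cyclohexyl group stands on C4, and the chain C4, N9, O3 bears a formal plus on N9 and a formal minus on O3.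

The drawing shows a cycloaddition of a nitrile oxide to a terminal alkene.

Which bonds have to change? C7-C4 forms and C6-O3 forms. C7-C6 turns into a single bond. C4-N9 is drawn triple in the reactant and double in the product. The product carries a new five-membered ring.

What could someone say with only this in hand? The forecaster had the drawings, the bonds that change, the method and what was asked, but no number. The forecaster judged the alkene to be unactivated. The step should then behave like a simple alkyl nitrile oxide adding to a monosubstituted alkene. The forecaster reasoned that contact between the dipole and the sugar's hydroxyl and acetate groups would be partly lost at a tightly oriented transition state. That loss should raise the barrier. The forecaster expected C7-C4 to be the shorter forming bond because it pictured C7 as accessible and C4 as carrying a large orbital coefficient. C6-O3 should be the longer of the two, since the substituent on C6 was expected to slow it.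

Each of these claims needs a number, and each number needs a stated origin.

Both geometries and energies were computed with the neural network potential OrbMol v2. The potential was trained to match ωB97M-V with def2-TZVPD. Energies and geometries both carry a correction from a small network trained on related steps at the potential's target DFT level. The zero is the partners' complex, with gas-phase electronic energy.

How high does the barrier lie, then? The computation shows a 19.7 kcal/mol barrier. The blind forecast of 16.0 kcal/mol for the barrier ended up 3.7 kcal/mol too low. The barrier starts from one conformer and arrangement of the partners, and a lower one may exist.

And how do the two sides of the step compare? The reaction comes to a -39.5 kcal/mol reaction energy between the two end minima.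

Now the bonds themselves, and here a definition is needed. The charges and the Wiberg bond orders were computed with GFN2-xTB. For the two forming bonds, the saddle point has C7-C4 with a bond order of 0.27 in the transition state and C6-O3 with a bond order of 0.19. What of the bonds within the two partners? The same structure shows C7-C6 with a bond order of 1.68, C4-N9 with a bond order of 2.11 and N9-O3 with a bond order of 1.36.

What lengths do the new bonds have once made? The product has C7-C4 of length 1.51 Å at the path's product end and C6-O3 at 1.45 Å in the path's last minimum.

And at the saddle point itself? The optimised structure shows C7-C4 of length 2.18 Å at the saddle point. The forecast of 2.24 Å for C7-C4 lay 0.06 Å too long. Its partner in the new ring stands with C6-O3 of length 2.27 Å at the transition state. The guess of 2.42 Å for C6-O3 ended up 0.15 Å too long.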